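`CC[C@@:4]1(c2ccccc2Cl)[CH2:5][C:9](=O)[O:7]1`

C5-C4 and O7-C9 are the two bonds that have to be broken in `CC[C@@:4]1(c2ccccc2Cl)[CH2:5][C:9](=O)[O:7]1>>CC[C:4](c1ccccc1Cl)=[O:7].O=[C:9]=[CH2:5]`. As drawn, from left to right, this step is a [2+2] cycloreversion of a beta-lactone to a ketene and a carbonyl compound.

On the left stands one molecule, a cyclic ester whose ring holds four atoms. On the right stand two molecules, an aryl ethyl ketone and ketene itself. C5-C4 breaks, which parts the methylene carbon from the ring carbon that carries the substituents. O7-C9 breaks, which parts the ring oxygen from the carbonyl carbon of the ester. The product side has no bond between atoms that were unconnected on the left. The new double bonds lie between atoms already joined in the ring. C4-O7 rises to a double bond, and this is the carbonyl group of the ketone. C5-C9 rises to a double bond, and this is the carbon-carbon double bond of the ketene, with C5 as its methylene end and C9 as its central carbon. C4 bears an ethyl group and a chlorophenyl ring, with the chlorine on the ring carbon next to the one attached to C4. C5 bears two hydrogens. C4 is drawn with a defined configuration in the reactant and is a carbonyl carbon in the ketone. The ketone takes C4, O7 and both substituents, and the ketene takes C5, C9 and the carbonyl oxygen of the ester.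

Each reaction energy is the difference between the separate, relaxed molecules of the two sides: what the product side has, less what the reactant side has; throughout this class one molecule becomes two; the level is B3LYP-D3(BJ)/def2-SVP in the gas phase, for geometries and harmonic frequencies too. This step's reaction energy is 30.9 kcal/mol in electronic energy and 25.9 kcal/mol with zero-point energy: a correction of -5.0 kcal/mol. Every vibration keeps some energy even at absolute zero, its zero-point energy; where one molecule splits, some of its vibrations turn into translation and rotation of the two parts, which takes from the product side's zero-point energy. Whatever the class, over 8,144 computed steps in which one molecule becomes two, the largest with 24 non-hydrogen atoms, the median correction is -3.8 kcal/mol, four in five from -5.0 kcal/mol to -2.4 kcal/mol; where no class is known, take 3.8 kcal/mol off the electronic reaction energy and keep a margin of 1.4 kcal/mol. For the 167 steps counted in this class alone the correction has a median of -5.1 kcal/mol and spans -5.8 kcal/mol to -4.6 kcal/mol in four cases of five; this step lies inside that range. The class's rule gives a further step's reaction energy with zero-point energy as its electronic reaction energy less 5.1 kcal/mol, give or take 0.7 kcal/mol (how far that range reaches from its median); the two margins come from how far the corrections scatter; the error of the level itself is in neither. Worked on this step, the rule by the count of molecules gives 27.1 kcal/mol; computed: 25.9 kcal/mol; 1.2 kcal/mol apart, inside the count's margin of 1.4 kcal/mol. By the class's rule the estimate is 30.9 kcal/mol less 5.1 kcal/mol, or 25.8 kcal/mol: a gap of 0.1 kcal/mol to the computed 25.9 kcal/mol, inside that rule's margin of 0.7 kcal/mol; here the class's rule comes nearer.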